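What stands on the reacting atoms? The oxazol-2-yl member is drawn as `C[C:8]1=[N+:5]([O-:4])CCC1.C[C:1]#[C:6]c1ncco1>>C[C@:8]12CCC[N:5]1[O:4][C:1](C)=[C:6]2c1ncco1`. The partner `C[C:8]1=[N+:5]([O-:4])CCC1` is a five-membered ring in which C8 carries a methyl group and is bonded to N5, and N5 bears O4. In the alkyne `C[C:1]#[C:6]c1ncco1`, C1 carries a methyl group and C6 carries the oxazol-2-yl ring, joined directly through the ring carbon between nitrogen and oxygen. Two bonds form, C8-C6 and O4-C1. The other member has the alkyne `C[C:1]#[C:6]CC#N`, with the cyanomethyl group on C6 and one methylene between C6 and the cyano group. The change sits on an atom that gains a bond.

What should such a change do? The forecaster reasoned that the cyanomethyl group would act on the triple bond only inductively. The forecaster expected the oxazol-2-yl ring to conjugate with the triple bond and pull electron density out of it. That pull should lower the accepting orbital of the alkyne. The forecaster expected the oxazol-2-yl member to have the lower barrier by a moderate margin.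

For the energies, unless something else is named, barriers are counted from the complex of the two partners and given in electronic energy, in the gas phase, at ωB97M-V/def2-TZVP//B3LYP-D3(BJ)/def2-SVP. On the ordering of the two members, the blind forecast that the oxazol-2-yl member would have the lower barrier holds: the barrier in electronic energy above the complex of the two partners at ωB97M-V/def2-TZVP//B3LYP-D3(BJ)/def2-SVP in the gas phase for the cyanomethyl member, 21.7 kcal/mol, is higher than that for the oxazol-2-yl member, 17.9 kcal/mol. The blind forecast of 2.5 kcal/mol for the gap by which the oxazol-2-yl member would lie below the other, both barriers taken in electronic energy above the complex of the two partners at ωB97M-V/def2-TZVP//B3LYP-D3(BJ)/def2-SVP in the gas phase, came out 1.3 kcal/mol too small, which counts as a hit. As one difference between the members, the barrier in electronic energy above the complex of the two partners at ωB97M-V/def2-TZVP//B3LYP-D3(BJ)/def2-SVP in the gas phase of the oxazol-2-yl member lies 3.8 kcal/mol below that of the cyanomethyl member.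

What has to be known next is what each transition state looks like. Bond orders are Wiberg bond orders in the IAO basis and charges are IAO charges, at B3LYP-D3(BJ)/def2-SVP. Where on the path does each stand? The transition state is early in both members. The group stands on C6. The bond to ask about now is C8-C6, and beside it O4-C1. How far has each come? C8-C6 and O4-C1 are about equally far along at the transition state of the cyanomethyl member, and O4-C1 and C8-C6 are about equally far along at the transition state of the oxazol-2-yl member. Do the members differ in those shares? The two members are about the same in the share of its change in bond order that C8-C6 has made, the share of its change in bond order that O4-C1 has made and the charge on O4, all at the transition state.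

That leaves the carbons that take the new bonds. At C6, which carries the group, the charge on C6 at the transition state of the cyanomethyl member, -0.16 e, is more positive than that at the transition state of the oxazol-2-yl member, -0.20 e. At C1, the other alkyne carbon, the charge on C1 at the transition state of the oxazol-2-yl member, 0.08 e, is more positive than that at the transition state of the cyanomethyl member, 0.04 e. At C8, the ring carbon bonding to C6, the charge on C8 at the transition state of the oxazol-2-yl member, 0.15 e, is more positive than that at the transition state of the cyanomethyl member, 0.12 e.

Where does the step end? The reaction energy in electronic energy between the minima at the two ends of the path at ωB97M-V/def2-TZVP//B3LYP-D3(BJ)/def2-SVP in the gas phase for the cyanomethyl member, -40.8 kcal/mol, is higher than that for the oxazol-2-yl member, -44.4 kcal/mol.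

And what does the method used for the geometries give? The oxazol-2-yl member has a 16.4 kcal/mol barrier in electronic energy above the complex of the two partners at B3LYP-D3(BJ)/def2-SVP in the gas phase for the oxazol-2-yl member. The cyanomethyl member has a 20.0 kcal/mol barrier in electronic energy above the complex of the two partners at B3LYP-D3(BJ)/def2-SVP in the gas phase for the cyanomethyl member.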